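Question: for the cycloaddition of `[CH2:9]=[CH:7]/[CH:2]=[CH:4]/c1ccco1` with `O=C/[CH:3]=[CH:6]/Cl`, what does the phrase "the barrier" stand for, and which numbers can be quoted for it?

The bonds change within a ring of six atoms at the transition state, made up of C9, C7, C2 and C4 of the furyl-substituted diene and C3 and C6 of the chloro-substituted enal. With its labels the reaction is `c1coc(/[CH:4]=[CH:2]/[CH:7]=[CH2:9])c1.O=C/[CH:3]=[CH:6]/Cl>>O=C[C@H:3]1[CH2:9][CH:7]=[CH:2][C@H:4](c2ccco2)[C@@H:6]1Cl`. Two bonds form. C9-C3 forms between the methylene end of the diene and the carbon that bears the aldehyde group. C4-C6 forms between the carbon that bears the furan ring and the carbon that bears chlorine. C9-C7 drops to a single bond, C2-C4 drops to a single bond, and C3-C6 drops to a single bond. C7-C2 rises to a double bond. The product `O=C[C@H]1CC=C[C@H](c2ccco2)[C@@H]1Cl` therefore holds a new six-membered carbon ring with one double bond. The diene reacts in its s-cis form, and the transition state treated here is the exo one.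

How high does this one saddle point lie? Does the answer depend on the level of theory applied to the fixed geometries? Does a surrounding medium move it?

A number needs a convention, and in this answer energies are given in electronic energy at ωB97M-V/def2-TZVP//B3LYP-D3(BJ)/def2-SVP in the gas phase, unless something else is named, and a barrier is counted from the separated molecules. Under that convention the calculation finds a barrier of 19.2 kcal/mol in electronic energy above the separated molecules at ωB97M-V/def2-TZVP//B3LYP-D3(BJ)/def2-SVP in the gas phase.

Now the level is varied while the geometries stay fixed: keeping the structures of the saddle point and of the minima on both sides as B3LYP-D3(BJ)/def2-SVP gave them, the barrier in electronic energy above the separated molecules in the gas phase is 13.1 kcal/mol at B3LYP-D3(BJ)/def2-SVP, 15.1 kcal/mol at M06-2X/6-31G(d), 19.2 kcal/mol at ωB97X-D/6-311+G(d,p) and 19.2 kcal/mol at ωB97M-V/def2-TZVP. Each value can also be quoted as a shift against the level of the geometry. For one of them, set against B3LYP-D3(BJ)/def2-SVP, M06-2X/6-31G(d)//B3LYP-D3(BJ)/def2-SVP raises the barrier, counted from the separated molecules, by 1.9 kcal/mol, both in electronic energy in the gas phase. For another, set against B3LYP-D3(BJ)/def2-SVP, ωB97X-D/6-311+G(d,p)//B3LYP-D3(BJ)/def2-SVP raises the barrier, counted from the separated molecules, by 6.1 kcal/mol, both in electronic energy in the gas phase.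

What remains is the surroundings of the molecules. Four shifts belong here, each quoted in a sentence of its own. Going from the gas phase to a conductor-like polarizable continuum model of toluene at B3LYP-D3(BJ)/def2-SVP, in electronic energy, moves the barrier, counted from the separated molecules, by 0.6 kcal/mol, which counts as about the same. Going from the gas phase to the SMD (solvation model based on density) continuum model of toluene at B3LYP-D3(BJ)/def2-SVP, in electronic energy, raises the barrier, counted from the separated molecules, by 1.1 kcal/mol. Going from the gas phase to a conductor-like polarizable continuum model of acetonitrile at B3LYP-D3(BJ)/def2-SVP, in electronic energy, raises the barrier, counted from the separated molecules, by 1.1 kcal/mol. Going from the gas phase to the SMD (solvation model based on density) continuum model of acetonitrile at B3LYP-D3(BJ)/def2-SVP, in electronic energy, raises the barrier, counted from the separated molecules, by 1.1 kcal/mol.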